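Trust the drawing and nothing else: `COC[B@@H-:4](C)[N+:6](C)=[CH2:3]>>COC[B:4](C)[N:6](C)[CH3:3]`. On the left, B4 has four neighbours: the hydrogen H4, a methyl group, a methoxymethyl group and N6. The formal negative charge stands on B4. N6 carries a methyl group, its bond to B4 and a double bond to the methylene end C3, and the formal positive charge stands on N6. The oxygen of the methoxymethyl group sits one carbon away from B4. B4, N6 and C3 form a chain of three atoms, with N6 in the middle, and H4 starts on one end of that chain. On the right, B4 has three neighbours: the methyl group, the methoxymethyl group and N6. Neither B4 nor N6 carries a formal charge there, and C3 has become a methyl group on N6, with the former H4 as one of its hydrogens. So the drawing demands this: H4-C3 forms, B4-H4 breaks, and C3-N6 drops to a single bond. B4 and N6 are joined on both sides.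

As drawn, from left to right, this step is a hydride shift from boron to carbon in the Lewis adduct of a borane and an imine. The step starts from the Lewis adduct of the borane and the imine, and the B-N bond stays; the saddle point and the path are computed here for that adduct alone, in the gas phase.

Numbers have to come from the calculation, and their terms need fixing. For the energies, unless the sentence names something else, read every energy as electronic energy at B3LYP-D3(BJ)/def2-SVP in the gas phase and every barrier as measured from the minimum at the reactant end of the path. As for the bonds, charges are IAO charges and bond orders are Wiberg bond orders in the IAO basis.

Where along the path does the transition state lie? 23% of the stretch of the path in which the bonds change lies before the transition state. And how far have the bond changes come there? Judged by how far the bond changes have come at the transition state, 16% on average (under 40% early, over 60% late), the transition state is early; the per cent of the stretch says where it lies on the way, which is another measure.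

Now look at H4, caught between B4 and C3: how long are H4-C3 and B4-H4 at that place, and what bond orders do they carry? 23% into the stretch of the path in which the bonds change, the electronic energy at B3LYP-D3(BJ)/def2-SVP in the gas phase stands at 28.9 kcal/mol above the minimum at the reactant end of the path; H4-C3 is 1.91 Å long (bond order 0.11), B4-H4 is 1.27 Å long (0.76). How high is the barrier that H4 has to pass? The calculation puts the climb at a barrier of 28.9 kcal/mol in electronic energy above the minimum at the reactant end of the path at B3LYP-D3(BJ)/def2-SVP in the gas phase. Beside it stands a barrier of 28.8 kcal/mol in electronic energy above the minimum at the reactant end of the path at ωB97M-V/def2-TZVP//B3LYP-D3(BJ)/def2-SVP in the gas phase. The path has a single stage.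

Is anything left of B4-H4 near the close of the stretch, and what has become of H4-C3? 98% into the stretch of the path in which the bonds change, the electronic energy at B3LYP-D3(BJ)/def2-SVP in the gas phase stands at 0.4 kcal/mol above the minimum at the reactant end of the path; H4-C3 is 1.12 Å long (bond order 0.90), B4-H4 is 2.02 Å long (0.04). The path goes on beyond the point at 98% of that stretch: the energy there is still 32.6 kcal/mol above the minimum at the product end of the path. The calculation finds a reaction energy of -32.2 kcal/mol in electronic energy between the minima at the two ends of the path at B3LYP-D3(BJ)/def2-SVP in the gas phase.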